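What exactly changes in this step, and at which atoms?

Start with the groups on the two reacting carbons in `CC(C)O[CH2:6][C:7][Cl:5]>>CC(C)O/[CH:6]=[CH:7]\[Cl:5]`. C6 carries an isopropoxy group through its oxygen, along with two hydrogens, one of them H6; C7 carries the chlorine Cl5. As drawn, from left to right, this step is a 1,2-shift of hydrogen in a singlet carbene. On the left stands the carbene: C7 has two neighbours, C6 and Cl5, and a single bond joins it to the methylene carbon C6. On the right stands a chlorinated enol ether, in which C6 holds the oxygen and one hydrogen, and C7 holds Cl5 and the former H6. H6 passes from C6 to C7. The new bond is H6-C7, and H6-C6 is lost. C6-C7 rises to a double bond.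

The comparison is of electronic energies in the gas phase; reaction energies are differences between the reactant and the product, each at its lowest located minimum; only the level of the energy changes: the geometries are those of B3LYP-D3(BJ)/def2-SVP. At M06-2X/def2-TZVP this step's reaction energy is -62.8 kcal/mol; at ωB97M-V/def2-TZVP it is -60.6 kcal/mol, a shift of +2.2 kcal/mol. For this class (117 counted steps), the median shift is +2.5 kcal/mol, with eight of ten between +1.8 kcal/mol and +3.1 kcal/mol; this step, one of those counted, lies inside that span. As to a further step of the class, the class's rule gives its reaction energy at ωB97M-V/def2-TZVP as the one at M06-2X/def2-TZVP plus 2.5 kcal/mol; the margin is 0.7 kcal/mol, that span's farthest reach from its median; what the margin covers is the shift's spread among the counted steps, not the error of either level. On this step: -62.8 kcal/mol plus 2.5 kcal/mol gives -60.3 kcal/mol, against -60.6 kcal/mol at ωB97M-V/def2-TZVP, a gap of 0.3 kcal/mol, inside the margin.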